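Which bonds change in `CC(=O)O[C@@H:5]([CH2:7][CH:2]=[CH2:8])[CH:9]=[CH2:3]>>CC(=O)O/[CH:5]=[CH:9]/[CH2:3][CH2:8][CH:2]=[CH2:7]`, and how high is the barrier for that change?

Start with the bonds that have to be made and broken. C8-C3 forms, and C7-C5 breaks. Those two are the whole of what is made and broken between atoms; the other changes are double bonds moving along the same chain.

Now read the reactant slowly. C5 is the carbon that carries the acetate oxygen, and it also holds one hydrogen, C7 and C9. C7 is a methylene group joined to C2, and C2 is doubly bonded to the terminal methylene C8. C9 is doubly bonded to the terminal methylene C3. Walk along these atoms and you get an open chain: C8, C2, C7, C5, C9, C3, with a double bond at each end and three single bonds between them. That makes the step a Cope rearrangement.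

The two ends of the chain, C8 and C3, are the atoms that meet, and the middle bond of the chain is the one that breaks. The double bonds have to answer to that. C8-C2 drops to a single bond and C9-C3 drops to a single bond. C2-C7 rises to a double bond and C5-C9 rises to a double bond. Each carbon keeps its count of four bonds that way.

Read from the oxygen, the product is an open chain again: C5 doubly bonded to C9, then C3 and C8 as two methylene groups, then C2 doubly bonded to C7, now the terminal methylene. The acetate stays on C5. As drawn, the oxygen on C5 and C3 on C9 stand on opposite sides of that double bond, and the stereocentre at C5 is gone. No atom carries a formal charge on either side.

All six bond changes belong to the same step. At its saddle point the reacting atoms C8, C2, C7, C5, C9 and C3 form a ring of six atoms, in a chair shape. So how high is that saddle point?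

Energies are electronic, at B3LYP-D3(BJ)/def2-SVP; the barrier is counted from the minimum at the reactant end of the path; each number in a solvent rests on single points at the gas-phase geometries and is set against the gas phase; 0.5 kcal/mol or less counts as about the same. The calculation finds a barrier of 31.5 kcal/mol in the gas phase for this rearrangement. In acetonitrile the conductor-like model raises the barrier by 0.6 kcal/mol and SMD raises it by 0.2 kcal/mol: the second counts as about the same as in the gas phase. In toluene the conductor-like model raises the barrier by 0.3 kcal/mol and SMD lowers it by 0.1 kcal/mol: both count as about the same as in the gas phase. In the conductor-like model the barrier comes out about the same in acetonitrile and in toluene: 0.3 kcal/mol apart. By charge is meant the IAO charge. The labelled atoms are the six carbons of the chain as drawn, C8, C2, C7, C5, C9 and C3, and at them C8-C3 forms, C7-C5 breaks, C2-C7 rises to a double bond, C5-C9 rises to a double bond, C8-C2 drops to a single bond and C9-C3 drops to a single bond. The labelled atoms bear about as much charge, whatever its sign, at the transition state as at the reactant end of the path. Of every 100 steps computed alike whose labelled atoms bear about as much charge, signs aside, at the transition state, acetonitrile in the conductor-like model lowers the barrier in 51, leaves it about the same in 33 and raises it in 16: this step is one of the 16 with the higher barrier; in SMD acetonitrile leaves this step's barrier about the same.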